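Look at the two structures with me, and begin where the forecaster began. The forecaster thought at once of a nitrogen group sliding along a frame of three carbons. You have `C/[CH:3]=[C:2](/C)[C:7](=[O:5])[NH2:6]` on the left and `C[CH:3]([C:2](C)=[C:7]=[O:5])[NH2:6]` on the right. What has to happen? The amino nitrogen N6 leaves the carbonyl carbon C7 and ends up on the alkene carbon C3. C3-N6 forms. N6-C7 breaks. C3-C2 drops to a single bond, and C2-C7 rises to a double bond. The atoms C3, C2, C7 and N6 make up a ring of four atoms at the saddle point.

How did the reasoning go on from there? The forecaster reasoned that no catalyst and no base was there to help, so the nitrogen would have to travel along one side of the pi system. It reasoned that orbital overlap should disfavour this kind of thermal shift, and that the step should therefore be costly. The forecaster judged that the methyl group on C3 would steady an incipient positive character there only weakly, and that the methyl group on C2 would add nothing electronically. The forecaster held that the special stabilisation of the amide would be given up on the way to the saddle point, which it thought would cost energy. The forecaster assumed that the product would be less stable than the starting amide. From that it inferred that the saddle point should lie on the product side. The new bond to C3 was expected to be rather well made there, and the old bond to C7 was expected to be stretched well beyond its usual length. You would then picture, as the forecaster pictured, a nitrogen bridging both carbons.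

Now to the calculation, geometry before energy. At the saddle point it gives lengths of 1.95 Å for C3-N6 and 1.54 Å for N6-C7 at the transition state. What are the reference lengths? The calculation has N6-C7 at 1.37 Å at the reactant end of the path, and it has C3-N6 at 1.46 Å at the product end of the path. For what comes next you need a convention: by bond order is meant the Wiberg bond order in the IAO basis, by charge the IAO charge, at B3LYP-D3(BJ)/def2-SVP. At the saddle point the calculation finds a bond order of 0.52 for C3-N6 at the transition state and a bond order of 0.84 for N6-C7. How far along is each bond? By this count, C3-N6 has covered 51% of the way to its product bond order, and N6-C7 has covered 30% of the way to its product bond order. For the pair, the two forming and breaking bonds have made 41% of their change in bond order on average. What moves in the vibration that carries the molecule over the top? The calculation gives a single imaginary frequency of 655i cm-1, and of the stretching of the two forming and breaking bonds in the imaginary mode, C3-N6 makes up 94%. As for the shape of the whole route, the path has a single stage.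

The carbon frame has changed too. There the calculation gives a bond order of 1.26 for C3-C2 at the transition state and a bond order of 1.31 for C2-C7. And the charge on C3, where the forecaster looked for positive character? The calculation puts -0.13 e on C3 at the reactant end of the path and 0.07 e on C3 at the transition state.

Now you can ask how high the climb is. A word on the bookkeeping: barriers are counted from the minimum at the reactant end of the path; unless something else is named they are given in electronic energy, in the gas phase, at ωB97M-V/def2-TZVP//B3LYP-D3(BJ)/def2-SVP. The calculation gives a barrier of 62.4 kcal/mol in electronic energy above the minimum at the reactant end of the path at ωB97M-V/def2-TZVP//B3LYP-D3(BJ)/def2-SVP in the gas phase. For the step as a whole it gives a reaction energy of 22.7 kcal/mol in electronic energy between the minima at the two ends of the path at ωB97M-V/def2-TZVP//B3LYP-D3(BJ)/def2-SVP in the gas phase. Does the choice of functional matter on this geometry? By the calculation, on this one geometry the barrier in electronic energy above the minimum at the reactant end of the path in the gas phase comes to 60.8 kcal/mol at B3LYP-D3(BJ)/def2-SVP, 64.0 kcal/mol at M06-2X/def2-TZVP and 62.4 kcal/mol at ωB97M-V/def2-TZVP.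

That leaves the four guesses, one at a time. On the height of the climb, the blind forecast of 62.0 kcal/mol for the barrier in electronic energy above the minimum at the reactant end of the path at ωB97M-V/def2-TZVP//B3LYP-D3(BJ)/def2-SVP in the gas phase came out 0.4 kcal/mol too low, which counts as a hit. On the new bond, the blind forecast of 1.95 Å for C3-N6 at the transition state came out exactly right, which counts as a hit. On the old bond, the forecast of 1.85 Å for N6-C7 came out 0.31 Å too long. On where the saddle point lies along the route, the blind forecast that the transition state would be late does not hold: this is a central transition state.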